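`C#C[CH2:1][C:6](=O)[NH2:7]`

Read from the left side of the drawing, an ethynyl group sits on the methylene carbon C1, and an amide nitrogen, N7, sits on the carbonyl carbon C6: `C#C[CH2:1][C:6](=O)[NH2:7]>>C#C[CH3:1].O=[C:6]=[NH:7]`. In this step a carbon-hydrogen bond forms, a carbon-carbon bond breaks, a hydrogen-nitrogen bond breaks and a carbon-nitrogen single bond becomes a double bond; the steps of its class, steps that start from one molecule, taken from two public data sets and computed anew, all share this pattern of bonds between the same elements. Membership goes by the changing bonds and by which of them share an atom, not by what else the molecule bears; the largest member has 9 non-hydrogen atoms.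

The reactant, `C#C[CH2:1][C:6]([NH2:7])=O`, is a primary amide. The methylene carbon C1 carries two hydrogens, the ethynyl group and the bond to C6. The carbonyl carbon C6 is joined to C1 and N7 and bears a double bond to oxygen. The nitrogen N7 carries two hydrogens, and H7 is the reacting one of these.

Two bonds break, N7-H7 and C6-C1, and one forms, C1-H7. N7-C6 rises to a double bond. H7 thereby leaves nitrogen for the carbon that loses its link to C6, and one molecule parts into two. At the saddle point, C1, C6, N7 and H7 form a ring of four atoms, with H7 as the member between N7 and C1.

One product is propyne, `C#C[CH3:1]`, in which C1 now bears three hydrogens as the methyl group on the alkyne. The other is isocyanic acid, `[NH:7]=[C:6]=O`, in which C6 bears two double bonds, one to oxygen and one to N7, and N7 now bears one hydrogen.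

Measured from the minimum at the reactant end of the path, the two barriers share one level, B3LYP-D3(BJ)/def2-SVP, which also gave geometries and harmonic frequencies; the gas counts as ideal, 1 atm, 298.15 K; in this class one molecule passes through the saddle point. To the electronic barrier are added the changes in zero-point energy and thermal enthalpy and the entropy term, which is minus the temperature times the change in entropy. This step's barrier is 82.1 kcal/mol in electronic energy and 76.0 kcal/mol in free energy: a correction of -6.1 kcal/mol. -0.4 kcal/mol is the entropy term by itself: translation and nearly all rotation of the single molecule carry through to the saddle point unchanged. Over 163 counted steps of the class: a median correction of -5.2 kcal/mol, -7.4 kcal/mol to -3.5 kcal/mol for four in five; this step's correction lies inside that range. Taking 5.2 kcal/mol off the electronic barrier of each of these steps gave the one in free energy to within 2.2 kcal/mol in at least four cases in five: the margin to keep. For this step the median correction gives 76.9 kcal/mol, the computed barrier 76.0 kcal/mol: a gap of 0.9 kcal/mol, inside the margin.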